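`[CH2:6]=[N+:7]=[N-:2].C/[CH:5]=[CH:4]/C>>C[C@H:5]1[CH2:6][N:7]=[N:2][C@@H:4]1C`

`[CH2:6]=[N+:7]=[N-:2].C/[CH:4]=[CH:5]/Sc1ccccc1>>C[C@H:4]1[N:2]=[N:7][CH2:6][C@@H:5]1Sc1ccccc1`

Read from left to right, both reactions drawn here are of one class: each is a 1,3-dipolar cycloaddition of a diazo compound to an alkene.

Same in both: the diazo compound is diazomethane, with carbon C6, central nitrogen N7 and terminal nitrogen N2, and the alkene has a carbon-carbon double bond between C4 and C5, with a methyl group on C4. C6-C5 forms and N2-C4 forms, so two new bonds link the molecules at both ends. C6-N7 drops to a single bond and C5-C4 drops to a single bond. No bond is drawn as breaking outright, so every atom of both molecules stays in the product. The one change is the group on C5. The methyl member has a methyl group there. The phenylthio member has a phenylthio group there, joined to C5 through sulfur, with the phenyl ring on that sulfur. In each member the group stands directly on a reacting atom, C5, the carbon that takes the new bond to C6. The products are five-membered rings of C4, C5, C6, N7 and N2, with a double bond between N2 and N7, a methylene carbon at C6 and a methyl group on C4. C5 keeps its methyl group in the methyl member and its phenylthio group in the phenylthio member.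

The barriers are given in electronic energy, in the gas phase; no structure is optimised anew for either level: the geometries are those of B3LYP-D3(BJ)/def2-SVP; either member's barrier starts from the separated molecules; no lower barrier is named where the two lie within 1.0 kcal/mol.

At B3LYP-D3(BJ)/def2-SVP the barrier is 15.4 kcal/mol for the methyl member and 13.3 kcal/mol for the phenylthio member: the phenylthio member has the lower barrier, by 2.1 kcal/mol.

The methyl member's barrier stands at 17.5 kcal/mol and the phenylthio member's at 15.7 kcal/mol at B3LYP-D3(BJ)/def2-TZVP; the phenylthio member's is the lower by 1.8 kcal/mol.

Set against B3LYP-D3(BJ)/def2-SVP, B3LYP-D3(BJ)/def2-TZVP moves the methyl member's barrier by +2.1 kcal/mol and the phenylthio member's by +2.4 kcal/mol; the gap, the phenylthio member's barrier less the methyl member's, goes from -2.1 kcal/mol to -1.8 kcal/mol: a move of 0.3 kcal/mol.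

With 122 pairs of 139 reactions of this class counted, the sizes of the moves have these medians: 2.4 kcal/mol for a barrier, 0.3 kcal/mol for a gap; for eight of ten gaps the move is 0.6 kcal/mol or less; the order that is called at B3LYP-D3(BJ)/def2-SVP, in 102 pairs, stands at B3LYP-D3(BJ)/def2-TZVP in 99, is turned round in none and is too close to call in 3; this pair is among those counted.

If a further pair of this class is in question, the estimate of the gap at B3LYP-D3(BJ)/def2-TZVP is the gap at B3LYP-D3(BJ)/def2-SVP, to within 0.6 kcal/mol in eight cases of ten; against a gap's 0.3 kcal/mol, a barrier's own median move is 2.4 kcal/mol: twice as much or more; what is counted is what the change of level does to a pair's gap, not the error of either level.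

This pair's gap moves by 0.3 kcal/mol, within the allowance of 0.6 kcal/mol; the phenylthio member has the lower barrier at B3LYP-D3(BJ)/def2-SVP and at B3LYP-D3(BJ)/def2-TZVP alike: the order holds.

How often such an estimate holds was counted on some computed cases of the class; for further cases it may hold less often.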